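Start with the drawing. The azide `COC[N:5]=[N+:3]=[N-:1]` is common to both members and carries a methoxymethyl group on N5, one of the reacting atoms. The methoxymethyl member pairs it with the alkyne `C#CCCOC`, and its whole step is `COC[N:5]=[N+:3]=[N-:1].COCC[C:7]#[CH:2]>>COCC[c:7]1[n:1][n:3][n:5](COC)[cH:2]1`. The methoxycarbonyloxy member has `[CH:2]#[C:7]COC(=O)OC` as its alkyne. In each alkyne C2 bears a hydrogen and C7 bears a methylene. N5-C2 forms and N1-C7 forms, and a ring closes.

What differs between the two? The methylene on C7 bears a methoxymethyl group in one member and a methoxycarbonyloxy group in the other. The change stands on the neighbour of C7, outside the reacting atoms.

What should that change do to the barrier? The forecaster reasoned that the oxygen one carbon from C7 would pull electron density out of the triple bond. It reasoned that this pull would lower the empty orbital of the alkyne and strengthen its interaction with the filled orbital of the azide. The forecaster expected the methoxycarbonyloxy member to have the lower barrier. The forecaster also guessed a size for the gap, expecting an inductive effect acting through one methylene.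

The setting, unless another is named: electronic energy, ωB97M-V/def2-TZVP//B3LYP-D3(BJ)/def2-SVP, the gas phase, with a barrier measured from the separated molecules. Concerning the order of the two barriers, the blind forecast that the methoxycarbonyloxy member would have the lower barrier holds: the barrier in electronic energy above the separated molecules at ωB97M-V/def2-TZVP//B3LYP-D3(BJ)/def2-SVP in the gas phase for the methoxymethyl member, 20.8 kcal/mol, is higher than that for the methoxycarbonyloxy member, 16.9 kcal/mol. The blind forecast of 1.2 kcal/mol for the gap by which the methoxycarbonyloxy member would lie below the other, both barriers taken in electronic energy above the separated molecules at ωB97M-V/def2-TZVP//B3LYP-D3(BJ)/def2-SVP in the gas phase, came out 2.7 kcal/mol too small. In the calculation, the barrier in electronic energy above the separated molecules at ωB97M-V/def2-TZVP//B3LYP-D3(BJ)/def2-SVP in the gas phase of the methoxycarbonyloxy member lies 3.9 kcal/mol below that of the methoxymethyl member.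

What happens at the transition states, bond by bond? The changed group stands closest to C7, and N1-C7 is the bond to look at here. N1-C7 at the transition state of the methoxycarbonyloxy member, 2.24 Å, is longer than that bond at the transition state of the methoxymethyl member, 2.19 Å. And at the terminal carbon? N5-C2 at the transition state of the methoxycarbonyloxy member, 2.14 Å, is shorter than that bond at the transition state of the methoxymethyl member, 2.18 Å. Within each member, N5-C2 at the transition state of the methoxymethyl member, 2.18 Å, and N1-C7, 2.19 Å, are about the same, and N5-C2 at the transition state of the methoxycarbonyloxy member, 2.14 Å, is shorter than N1-C7, 2.24 Å.

How far have these bonds come? The bond orders are of Wiberg's kind, in the IAO basis, at B3LYP-D3(BJ)/def2-SVP. The mean share of their change in bond order that the two forming bonds have made at the transition state of the methoxymethyl member, 22%, and that at the transition state of the methoxycarbonyloxy member, 22%, are about the same. At the transition state of the methoxymethyl member, N5-C2 and N1-C7 are about equally far along, and N5-C2 and N1-C7 are about equally far along at the transition state of the methoxycarbonyloxy member. The transition state is early in both members.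

How evenly do the two bonds change? The synchronicity at the transition state of the methoxymethyl member, 0.98, is larger than that at the transition state of the methoxycarbonyloxy member, 0.91.

Where does the step end? The reaction energy in electronic energy between the separate, relaxed molecules of the two sides at ωB97M-V/def2-TZVP//B3LYP-D3(BJ)/def2-SVP in the gas phase for the methoxymethyl member, -75.2 kcal/mol, is higher than that for the methoxycarbonyloxy member, -78.5 kcal/mol.

One further pair of barriers remains. The barrier in electronic energy above the separated molecules at B3LYP-D3(BJ)/def2-SVP in the gas phase for the methoxycarbonyloxy member, 11.2 kcal/mol, is lower than that for the methoxymethyl member, 15.0 kcal/mol.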